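Start with me at the reactant end of the path, where every bond is still the one drawn on the left: `COC(OC)[C:2]#[N+:8][S-:5].CS[CH:3]=[CH2:4]>>COC(OC)[C:2]1=[N:8][S:5][CH2:4][C@H:3]1SC`. The step drawn here, read from left to right, is a 1,3-dipolar cycloaddition of a nitrile sulfide to an alkene.

Take the left side atom by atom. In the nitrile sulfide, `COC([C:2]#[N+:8][S-:5])OC`, C2 carries a dimethoxymethyl group and is drawn with a triple bond to N8. N8 bears the formal positive charge, and S5, at the end of the chain, bears the formal negative one. In the alkene, `[CH2:4]=[CH:3]SC`, C3 carries a methylthio group, and C4 is the methylene end of the double bond C3-C4.

Now read the right side. Which atoms are newly joined? C2 is bonded to C3 and S5 to C4, so a ring closes. Two bonds form, then: C2-C3 and S5-C4. C3-C4 drops to a single bond, and C2-N8 is drawn as a double bond on the right. The formal charges are gone from that side. The product, `COC(OC)C1=NSC[C@H]1SC`, holds a five-membered ring.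

What is open, then? How high the climb is, where on the path the transition state lies, and in how many stages the bonds change.

For all that comes, the level is B3LYP-D3(BJ)/def2-SVP in the gas phase and the energies are given in electronic energy, unless something else is named; a barrier is counted from the complex of the two partners. Likewise, charges are IAO charges and bond orders are Wiberg bond orders in the IAO basis.

Let's walk along the path. Keep your eye on C2-C3 and S5-C4 in the calculation: 26% into the stretch of the path in which the bonds change, the electronic energy at B3LYP-D3(BJ)/def2-SVP in the gas phase stands at 11.1 kcal/mol above the complex of the two partners; C2-C3 is 2.32 Å long (bond order 0.19), S5-C4 is 2.83 Å long (0.17).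

Where does the transition state lie? The transition state comes at 36% of the stretch of the path in which the bonds change. And how do you class that position? Judged by how far the bond changes have come, the transition state is early.

How high is that saddle point? The calculation gives a barrier in electronic energy above the complex of the two partners at B3LYP-D3(BJ)/def2-SVP in the gas phase that comes to 12.1 kcal/mol. Beside it stands a barrier in electronic energy above the complex of the two partners at ωB97M-V/def2-TZVP//B3LYP-D3(BJ)/def2-SVP in the gas phase that comes to 15.5 kcal/mol.

In how many stages do the bonds change? Along the path the bonds change in one stage. And where does each new bond reach its halfway mark? C2-C3 is half changed at 48% of the stretch of the path in which the bonds change, and S5-C4 is half changed at 52% of that stretch.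

Now take the two pairs once more on the computed path, C2 with C3 and S5 with C4: 100% into the stretch of the path in which the bonds change, the electronic energy at B3LYP-D3(BJ)/def2-SVP in the gas phase stands at 26.8 kcal/mol below the complex of the two partners; C2-C3 is 1.54 Å long (bond order 0.97), S5-C4 is 2.12 Å long (0.89). The point at 100% of that stretch is not the path's end: its energy stands 11.4 kcal/mol above the minimum at the product end of the path. For the step as drawn, the calculation has a reaction energy in electronic energy between the minima at the two ends of the path at B3LYP-D3(BJ)/def2-SVP in the gas phase that comes to -38.2 kcal/mol. On the same geometries the more reliable ωB97M-V/def2-TZVP puts this step's reaction energy about 6 kcal/mol lower than B3LYP-D3(BJ)/def2-SVP does, which would make it about -44 kcal/mol.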